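`COC(=O)[N:8]=[N+:3]=[N-:7].COC(=O)OC[C:4]#[CH:5]>>COC(=O)OC[c:4]1[n:7][n:3][n:8](C(=O)OC)[cH:5]1`

`COC(=O)[N:8]=[N+:3]=[N-:7].FC(F)C[C:4]#[CH:5]>>COC(=O)[n:8]1[n:3][n:7][c:4](CC(F)F)[cH:5]1`

The pair shown is made of two reactions of a single class: each time, from left to right as drawn, a 1,3-dipolar cycloaddition of an azide to an alkyne.

The single change between the two: the methoxycarbonyloxy member has a methoxycarbonyloxy group where the difluoromethyl member has a difluoromethyl group. Left-hand side, both members: the same azide, with a methoxycarbonyl group on N8, then N3 in the middle and N7 at the free end, plus a terminal alkyne whose C5 carries hydrogen and whose C4 carries a methylene. Right-hand side, both members: one molecule, the two partners joined into a single product. That product contains a five-membered ring. Going round it: N8, N3, N7, C4, C5, and back to N8. New on the right: N8-C5 and N7-C4, two bonds that the left-hand side lacks. Nothing drawn is gone; every link between atoms on the left is still there on the right. C5-C4, triple on the left, and N3-N7, double on the left, both stand as ring bonds on the right. Where the changed group sits: on the methylene attached to C4, on both sides of both reactions. In the methoxycarbonyloxy member an oxygen joins it to that methylene; in the difluoromethyl member its carbon does. So it stands on no atom whose bonds change, and next to none: the methylene lies between it and C4.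

One definition serves both members: right-hand side less left-hand side, taken between the separate, relaxed molecules of the two sides; neither the kind of energy nor the medium changes: each number is an electronic reaction energy in the gas phase; lower means more negative or less positive, and a lower member is named only where the two differ by more than 1.0 kcal/mol; structures are not part of the comparison: reactants and products are those optimised at B3LYP-D3(BJ)/def2-SVP for both levels.

At M06-2X/def2-TZVP the methoxycarbonyloxy member shows a reaction energy of -67.2 kcal/mol, the difluoromethyl member one of -64.8 kcal/mol; the two differ by 2.4 kcal/mol, with the methoxycarbonyloxy member the lower.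

Taken at ωB97M-V/def2-TZVP, the reaction energy is -70.6 kcal/mol in the methoxycarbonyloxy member's case and -68.3 kcal/mol in the difluoromethyl member's, so that the methoxycarbonyloxy member lies 2.3 kcal/mol lower.

Subtracting the methoxycarbonyloxy member's reaction energy from the difluoromethyl member's gives the energy of a formal exchange: the difluoromethyl member's reaction forwards, the methoxycarbonyloxy member's backwards.

Putting ωB97M-V/def2-TZVP in place of M06-2X/def2-TZVP shifts the methoxycarbonyloxy member's reaction energy by -3.4 kcal/mol and the difluoromethyl member's by -3.5 kcal/mol; the difference was +2.4 kcal/mol and becomes +2.3 kcal/mol: a change of 0.1 kcal/mol.

For 697 counted pairs from 504 reactions of the class, by size, reaction energies shift by 3.5 kcal/mol in the median and differences change by 0.2 kcal/mol; eight in ten differences change by no more than 0.4 kcal/mol; for the 469 pairs that can be ranked at M06-2X/def2-TZVP, the ranking at ωB97M-V/def2-TZVP is the same in 432, reversed in none and too close to call in 37; this pair was itself counted for the class.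

If a further pair from the class is to be judged, carry the difference at M06-2X/def2-TZVP over unchanged; eight times out of ten the difference at ωB97M-V/def2-TZVP lies within 0.4 kcal/mol of that; the lower member stays the lower in 432 of 469 pairs that can be ranked; for a single reaction energy the median shift is 3.5 kcal/mol: at least twice a difference's 0.2 kcal/mol; the 0.4 kcal/mol reflects how the differences scatter, not how accurate either level is.

This pair: a change of 0.1 kcal/mol in the difference, within the 0.4 kcal/mol that covers eight pairs in ten; the ranking is the same both times: the methoxycarbonyloxy member lies lower at M06-2X/def2-TZVP and at ωB97M-V/def2-TZVP.

How often such an estimate holds was counted on some computed cases of the class; for further cases it may hold less often.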